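On the board we draw `C[CH:10](N)[C:1]#[C:8][NH2:12]>>C/[C:10](N)=[CH:1]/[C-:8]=[NH2+:12]` and next to it `[H]/[O+:4]=[C-:5]/[C:11](=C/C)[CH2:9]C>>CC=[C:11]=[C:5]([OH:4])[CH2:9]C`, and we call them the first reaction and the second reaction, in that order. We walk through each drawing atom by atom, the left side of the arrow and then the right side, and only then do we ask the calculation anything.

Take the first reaction. What goes in is a small chain of four carbons with two nitrogens on it. At one end stands a methyl group. Then comes C10, a saturated carbon that carries this methyl group, an amino group and one hydrogen, H10. C10 is joined to C1, and C1 is joined to C8 by a triple bond. C8 carries another amino group, through N12, and there the chain ends. So the molecule is an alkyne with an amino group directly on one alkyne carbon, C8, and a saturated carbon bearing another amino group on the other, C1. Nothing in the drawing is charged.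

Now the right side of the arrow. H10 has moved across to the neighbouring carbon: C10-H10 breaks and C1-H10 forms. C10-C1 rises to a double bond, and C10 still carries its methyl group and its amino group. C1-C8 drops to a single bond from the triple bond we started with. N12-C8 rises to a double bond. Those are the five bonds that change: one forms, one breaks, and three change their order. What is there at the end that was not there at the start? A carbon-carbon double bond, a carbon-nitrogen double bond and a pair of formal charges, minus on C8 and plus on N12. The two charges cancel, and the molecule is neutral on both sides of the arrow. In the saddle point three of the five named atoms form a ring: C10, C1 and H10. C1-C8 and N12-C8 are changing bonds that lie outside it.

The level is ωB97M-V/def2-TZVP on geometries from B3LYP-D3(BJ)/def2-SVP in the gas phase throughout; each barrier is counted from the minimum at the reactant end of the path. Zero-point and thermal terms come from a frequency calculation at B3LYP-D3(BJ)/def2-SVP, at 298.15 K. For the first reaction, in kcal/mol: 51.2 in electronic energy, 47.3 with zero-point energy, 47.1 as an enthalpy, 47.8 as a free energy (harmonic, 1 atm), 47.7 as a free energy (low modes after Grimme, 1 M).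

The second reaction starts from a different kind of drawing. Its left side has six carbons and one oxygen, and charges are there from the outset: plus on O4, minus on C5, with a double bond between the two atoms. O4 carries a hydrogen. C5 carries no hydrogen at all, and its one other neighbour is C11. C11 has three neighbours: C5, a carbon joined to it by a double bond and bearing a methyl group, and C9, the methylene end of an ethyl group.

On the right, the ethyl group has moved from C11 to the neighbouring C5. C9-C5 forms and C9-C11 breaks. C5-O4 drops to a single bond, which leaves a hydroxy group on C5 and no charge on either atom. C5-C11 rises to a double bond. That makes four bonds that change: one forms, one breaks and two change their order. The double bond from C11 to the carbon with the methyl group stands on both sides of the arrow. C11 therefore ends with two double bonds, one to each neighbour, and the product is an allene, with the hydroxy group and the ethyl group on C5 and a methyl group on the carbon at the other end. New on the right are the allene unit and the hydroxy group; gone are the two formal charges. In the saddle point three of the four named atoms form a ring: C9, C5 and C11. C5-O4 is a changing bond that lies outside it.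

For the second reaction, in kcal/mol: 46.3 in electronic energy, 44.1 with zero-point energy, 44.1 as an enthalpy, 44.2 as a free energy (harmonic, 1 atm), 44.1 as a free energy (low modes after Grimme, 1 M).

Each arrow has one molecule on its left and one on its right. Moving the standard state from 1 atm to 1 M leaves both free-energy barriers as they are: in each reaction one species goes in and one saddle point comes out. What is left of the last step once the standard state is set aside, about 0.0 in the first reaction and about -0.1 kcal/mol in the second, is the low modes' treatment after Grimme.

Back to the two drawings. Both reactions move a group from one carbon to the carbon next door. In the first reaction the group is a lone hydrogen; in the second reaction it is an ethyl group, and its methylene carbon is the atom that changes partners. In both, the bond between the carbon that gives up the group and the carbon that receives it rises from single to double. In the second reaction the oxygen sits directly on the receiving carbon; in the first reaction the nitrogen whose bond changes sits on the neighbour of the receiving carbon. The formal charges run in opposite directions: the left side of the first reaction has none and its right side has a pair, while the left side of the second reaction has a pair and its right side has none. Side by side on the board, in the first reaction a hydrogen is among the atoms whose bonds form or break, in the second reaction none is; both start from one molecule and end as one; the two are paired because their electronic barriers lie within 5.0 kcal/mol, their heavy atoms within three, they share no molecule and are not of one class.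

In electronic energy the first reaction's barrier is the higher by 4.9 kcal/mol, in free energy (low modes after Grimme, 1 M) by 3.6 kcal/mol: the gap has shrunk by 1.3 kcal/mol. Zero-point energy changes the first reaction's barrier less the second's by -1.7, the step to enthalpy by -0.2, the step to free energy by +0.6 and the last step by 0.0 kcal/mol: -1.3 kcal/mol in all, from +4.9 kcal/mol in electronic energy to +3.6 kcal/mol in free energy (low modes after Grimme, 1 M); a plus raises the first reaction's barrier against the second's. No other step moves the gap as far as zero-point energy does; in 74 of every 100 pairs of this kind (a hydrogen at the changing bonds in one reaction alone; both from one molecule to one) drawn as this one is, computed alike, in which one step leads at all, the same step leads; zero-point energy and the step to free energy pull against each other. Adding zero-point energy moves the first reaction's barrier by -3.9 and the second reaction's by -2.2 kcal/mol: the first reaction's step is the lower by 1.7 kcal/mol.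

C10-H10 sits on the saturated carbon of the chain, the one carbon drawn with a methyl group, an amino group and a hydrogen, right beside the triple bond. Counted off the two drawings, the first reaction has eight modes above 2,500 cm-1 in the reactant and seven at the saddle point; the second has ten and ten; in both the first count equals the number of bonds to hydrogen atoms; in the first reaction one bond to hydrogen breaks, C10-H10, and one such mode is missing at the saddle point; in the second reaction none breaks and none is missing. For the bonds to hydrogen and for everything else in each molecule, the first reaction's zero-point step has -4.1 from the modes above 2,500 cm-1 and +0.2 kcal/mol from all other modes together, the second's +0.2 and -2.4 kcal/mol: the part of the modes above 2,500 cm-1 is the lower in the first reaction, by 4.3 kcal/mol. With our hydrogen shift set beside our ethyl shift, as in 79 of 100 pairs of this kind, the reaction with a hydrogen among the atoms whose bonds form or break has the lower zero-point step; this share is counted over all pairs of the kind, and asks only which zero-point step is the lower. The modes above 2,500 cm-1 are the stretches of the bonds to hydrogen; in the first reaction the hydrogen whose bond breaks has no such stretch at the saddle point, and that stretch's zero-point energy comes off the barrier; all other modes together take back 2.6 kcal/mol of the 4.3 kcal/mol that the modes above 2,500 cm-1 put between the two zero-point steps.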